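Let us put the step on the board: `CO[C:9]([C:8](C)=[CH2:1])=[CH2:5].c1coc([CH:7]=[O:6])n1>>CO[C:9]1=[C:8](C)[CH2:1][C@H:7](c2ncco2)[O:6][CH2:5]1`. On the left, C9 carries a methoxy group and C8 a methyl group. These two carbons are the inner pair of a four-carbon chain, and its ends are the methylene carbons C5 and C1. On the partner, C7 is an aldehyde carbon, double-bonded to O6 and attached to a five-membered ring that holds one oxygen and one nitrogen; the attachment point is the ring carbon bonded to both of them.

Two bonds form. C1-C7 forms at the methylene next to the methyl-bearing carbon, and C5-O6 forms at the methylene next to the methoxy-bearing carbon, so a six-membered ring closes in the product. In the same step C8-C9 rises to a double bond, while C1-C8, C9-C5 and C7-O6 each drop to a single bond. The step drawn here, read from left to right, is a hetero-Diels-Alder reaction of a diene with a heterodienophile.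

The saddle point, exo, with its reacting atoms in a ring of six atoms, and the minima on both sides were optimised at B3LYP-D3(BJ)/def2-SVP. The other two levels, M06-2X/6-311+G(d,p) and PBE0-D3(BJ)/def2-TZVP, are single points on those geometries. How high is the barrier for this saddle point, and how far does that number differ from level to level? Unless something else is named, barriers are counted from the separated molecules and given in electronic energy, in the gas phase, at B3LYP-D3(BJ)/def2-SVP.

We take the shifts one level at a time. From B3LYP-D3(BJ)/def2-SVP to M06-2X/6-311+G(d,p)//B3LYP-D3(BJ)/def2-SVP the barrier, counted from the separated molecules, rises by 4.3 kcal/mol; both barriers are in electronic energy in the gas phase. Next comes the remaining single-point level. From B3LYP-D3(BJ)/def2-SVP to PBE0-D3(BJ)/def2-TZVP//B3LYP-D3(BJ)/def2-SVP the barrier, counted from the separated molecules, moves by 0.3 kcal/mol: the two values count as about the same; both barriers are in electronic energy in the gas phase.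

Now we can write the barriers themselves in a row on the board: keeping the structures of the saddle point and of the minima on both sides as B3LYP-D3(BJ)/def2-SVP gave them, the barrier in electronic energy above the separated molecules in the gas phase is 20.8 kcal/mol at B3LYP-D3(BJ)/def2-SVP, 25.1 kcal/mol at M06-2X/6-311+G(d,p) and 21.1 kcal/mol at PBE0-D3(BJ)/def2-TZVP.

What separates the two ends of the step, the two starting molecules and the ring product? The calculation gives a reaction energy of -23.0 kcal/mol in electronic energy between the separate, relaxed molecules of the two sides at B3LYP-D3(BJ)/def2-SVP in the gas phase. Beside it we write a reaction energy of -24.9 kcal/mol in electronic energy between the separate, relaxed molecules of the two sides at M06-2X/6-311+G(d,p)//B3LYP-D3(BJ)/def2-SVP in the gas phase. The third entry on the board is a reaction energy of -25.9 kcal/mol in electronic energy between the separate, relaxed molecules of the two sides at PBE0-D3(BJ)/def2-TZVP//B3LYP-D3(BJ)/def2-SVP in the gas phase.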